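The reactant `FC(F)/[CH:8]=[CH:5]\[O:6][CH2:3][CH:4]=[CH2:2]` is an allyl vinyl ether. O6 links the methylene carbon C3 of the allyl group to the vinyl carbon C5, and a difluoromethyl group sits on the outer vinyl carbon C8, on the same side of the double bond as O6. The atoms C8, C5, O6, C3, C4 and C2 form a chain whose two ends can meet. In the product `FC(F)[C@H:8]([CH2:2][CH:4]=[CH2:3])[CH:5]=[O:6]` the new bond C8-C2 forms and O6-C3 breaks. C5-O6 rises to a double bond and C8-C5 drops to a single bond, which leaves an aldehyde next to the stereocentre C8. C3-C4 rises to a double bond and C4-C2 drops to a single bond. At the transition state the reacting atoms form a ring of six atoms in a chair shape.

From the structures one would expect the usual climb of the unsubstituted rearrangement as a starting value. The forecaster reasoned that the difluoromethyl group draws electron density from the vinyl double bond, and it reasoned that this should make the closing of the carbon-carbon bond harder. The forecaster thought that the cis arrangement would put the group in an axial-like place in the chair, which should add a further penalty. For the reaction energy the forecaster expected the usual release that comes with trading a carbon-carbon double bond for a carbonyl group. It reasoned that the difluoromethyl group would change this release only slightly.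

A convention comes before any energy: barriers are counted from the reactant at its lowest located minimum; unless something else is named they are given in electronic energy, in the gas phase, at ωB97M-V/def2-TZVP//B3LYP-D3(BJ)/def2-SVP. For the saddle point the calculation finds a 31.0 kcal/mol barrier in electronic energy above the reactant at its lowest located minimum at ωB97M-V/def2-TZVP//B3LYP-D3(BJ)/def2-SVP in the gas phase. On the height of the climb: the blind forecast of 32.0 kcal/mol for the barrier in electronic energy above the reactant at its lowest located minimum at ωB97M-V/def2-TZVP//B3LYP-D3(BJ)/def2-SVP in the gas phase lies 1.0 kcal/mol over the calculated value and counts as a hit. Between the two sides lies a reaction energy of -18.0 kcal/mol in electronic energy between the separate, relaxed molecules of the two sides at ωB97M-V/def2-TZVP//B3LYP-D3(BJ)/def2-SVP in the gas phase. The blind forecast of -17.0 kcal/mol for the reaction energy in electronic energy between the separate, relaxed molecules of the two sides at ωB97M-V/def2-TZVP//B3LYP-D3(BJ)/def2-SVP in the gas phase lies 1.0 kcal/mol over the calculated value and counts as a hit.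

The same saddle point carries other numbers once the kind of energy is changed. Zero-point energy is the vibrational energy that a molecule keeps even in its lowest vibrational state. With it included, the result is a 30.0 kcal/mol barrier in electronic energy with zero-point energy above the reactant at its lowest located minimum at ωB97M-V/def2-TZVP//B3LYP-D3(BJ)/def2-SVP in the gas phase. Thermal terms come next: going from electronic energy to enthalpy at B3LYP-D3(BJ)/def2-SVP in the gas phase lowers the barrier, counted from the reactant at its lowest located minimum, by 1.7 kcal/mol. The following kind is the harmonic free energy, where going from electronic energy to free energy (harmonic, 1 atm) at B3LYP-D3(BJ)/def2-SVP in the gas phase raises the barrier, counted from the reactant at its lowest located minimum, by 1.4 kcal/mol. With the low modes treated after Grimme, going from electronic energy to free energy (low modes after Grimme, 1 atm) at B3LYP-D3(BJ)/def2-SVP in the gas phase moves the barrier, counted from the reactant at its lowest located minimum, by 0.3 kcal/mol, which counts as about the same. At the other standard state the computed value is a 31.3 kcal/mol barrier in free energy (low modes after Grimme, 1 M) above the reactant at its lowest located minimum at ωB97M-V/def2-TZVP//B3LYP-D3(BJ)/def2-SVP in the gas phase.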